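Question: for the fragmentation `C[N:9](C)[C:5](=O)[NH:2][C:1]#N>>C[N:9](C)[C:1]#N.O=[C:5]=[NH:2]`, how high is the barrier, how long are the two breaking bonds at the saddle point, and where along the path does that saddle point lie?

The forecaster could see the drawn structures, the list of bonds that change, and the method and medium to be used. It could see no energy, no length and no bond order from the calculation. The drawn structures say this much. In `C[N:9](C)[C:5](=O)[NH:2][C:1]#N` the carbonyl carbon C5 carries the dimethylamino nitrogen N9 on one side and the nitrogen N2 on the other, and N2 bears a hydrogen and the cyano carbon C1. On the way to `C[N:9](C)[C:1]#N` and `O=[C:5]=[NH:2]`, N9-C1 forms, N2-C1 breaks and N9-C5 breaks. The cyano group therefore moves from one nitrogen of the urea to the other, and the molecule splits into two. The reacting atoms N9, C5, N2 and C1 form a ring of four atoms at the transition state.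

From this the forecaster reasoned toward a barrier. It reasoned that the lone pair on N9 is shared with the carbonyl group and that this stabilisation would have to be given up before N9 could attack C1. The forecaster thought that the cyano carbon could accept the incoming nitrogen with only some distortion. It also expected N2 to take on the cumulated character of the product as N2-C1 loosened, which should help to push C5 away from N9. Against these helps, the forecaster judged that a tight ring of four atoms would be costly in bent angles and that the urea's delocalisation would be lost. A high barrier was what it expected.

On geometry, the forecaster pictured both breaking bonds as stretched but still intact at the saddle point. It expected N9-C5 to be the somewhat shorter of the two, since the amide-type bond was thought to be stiffer and slower to give way. The forecaster judged that bond making and bond breaking would be in balance, so it guessed a central transition state.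

Now the calculation, geometry first. The optimised reactant has N2-C1 measuring 1.34 Å at the reactant end of the path, and the saddle point shows N2-C1 measuring 1.80 Å at the transition state. For this bond, the forecast of 1.90 Å for N2-C1 is 0.10 Å longer than the calculated value and counts as a hit. The other breaking bond starts with N9-C5 measuring 1.36 Å at the reactant end of the path and reaches N9-C5 measuring 1.61 Å at the transition state. The forecast of 1.85 Å for N9-C5 is 0.24 Å longer than the calculated value. The new bond appears at the saddle point as N9-C1 measuring 1.48 Å, on its way to N9-C1 measuring 1.32 Å at the product end of the path. The saddle point carries a single imaginary frequency of 359i cm-1, and of the stretching of the three forming and breaking bonds in the imaginary mode, N2-C1 makes up 81%.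

The next matter is the height of the saddle point. As a convention, what follows is electronic energy at ωB97M-V/def2-TZVP on geometries from B3LYP-D3(BJ)/def2-SVP in the gas phase wherever nothing else is named, with each barrier counted from the minimum at the reactant end of the path. The climb from `CN(C)C(=O)NC#N` comes out as a 51.8 kcal/mol barrier in electronic energy above the minimum at the reactant end of the path at ωB97M-V/def2-TZVP//B3LYP-D3(BJ)/def2-SVP in the gas phase. Set against that number, the blind forecast of 40.0 kcal/mol for the barrier in electronic energy above the minimum at the reactant end of the path at ωB97M-V/def2-TZVP//B3LYP-D3(BJ)/def2-SVP in the gas phase lies 11.8 kcal/mol under the calculated value.

What remains is how far each bond has come when the top is reached. Here bond orders are Wiberg bond orders in the IAO basis and charges are IAO charges, at B3LYP-D3(BJ)/def2-SVP. In the computed bond orders, N9-C1 has made 69% of its change in bond order at the transition state, and N2-C1 has made 61% of its change in bond order. For the amide-type bond, N9-C5 has made 44% of its change in bond order. Across the ring of four atoms, on average the three forming and breaking bonds stand at 58% of their change in bond order. On the place of the saddle point along the path, the blind forecast that the transition state would be central holds: the saddle point is central.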